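I begin at the reactant end, with the two partners as drawn. Here is the step: `CC(=O)[N-:9][N+:6](C)=[CH2:4].CO[C:1](C)=[CH2:8]>>CO[C@@:1]1(C)[N:9](C(C)=O)[N:6](C)[CH2:4][CH2:8]1`. As drawn, from left to right, this step is a 1,3-dipolar cycloaddition of an azomethine imine to an alkene.

I take the left partner. C4 is a methylene carbon, double-bonded to N6. N6 carries a methyl group and the formal positive charge. N9 is bonded to N6, carries the formal negative charge and bears an acetyl group. The reacting chain of this partner is C4, N6 and N9. Now the right partner. C8 is a methylene end, double-bonded to C1. C1 bears a methoxy group and a methyl group. This partner brings C8 and C1.

I pair the ends. C4 meets C8. N9 meets C1. Two bonds form: C4-C8 and N9-C1. C4-N6 drops to a single bond. C8-C1 drops to a single bond. N6 and N9 stay joined. The acetyl group stays on N9. Three atoms and two atoms make up the ring of the product. The drawn product has a five-membered ring. One ring carbon holds both the methoxy group and the methyl group. I write that down and commit to it.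

Now I want numbers for the path. I fix my terms: unless something else is named, an energy here is an electronic energy at B3LYP-D3(BJ)/def2-SVP in the gas phase and a barrier is counted from the complex of the two partners. I fix one more: by bond order is meant the Wiberg bond order in the IAO basis, by charge the IAO charge.

I look at C4 and C8, and at N9 and C1 beside them. Once 25% of the stretch of the path in which the bonds change lies behind, the electronic energy at B3LYP-D3(BJ)/def2-SVP in the gas phase has come to 10.1 kcal/mol above the complex of the two partners; C4-C8 measures 2.10 Å (bond order 0.38), N9-C1 measures 2.90 Å (0.09).

Where does the transition state lie? The transition state comes at 30% of the stretch of the path in which the bonds change.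

How far have the two forming bonds come there? The two forming bonds have made 31% of their change in bond order at the transition state, on average: by that measure (under 40% early, over 60% late) it is early; where it lies on the way, in per cent of the stretch, is another measure.

Which of the two new bonds has come further there? At the transition state, N9-C1 is less advanced than C4-C8.

How high is that saddle point? The calculation finds a barrier that comes to 10.7 kcal/mol in electronic energy above the complex of the two partners at B3LYP-D3(BJ)/def2-SVP in the gas phase. Computed beside it is a barrier that comes to 15.2 kcal/mol in electronic energy above the complex of the two partners at ωB97M-V/def2-TZVP//B3LYP-D3(BJ)/def2-SVP in the gas phase.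

Do C4-C8 and N9-C1 change together or one after the other? Along the path N9-C1 lags behind C4-C8. I put one marker on each bond. C4-C8 reaches half of its change at 30% of the stretch of the path in which the bonds change, and N9-C1 reaches half of its change at 74% of that stretch. The path has a single stage.

I keep my eyes on N9 and C1, and on C4 and C8 next to them. Once 99% of the stretch of the path in which the bonds change lies behind, the electronic energy at B3LYP-D3(BJ)/def2-SVP in the gas phase has come to 17.0 kcal/mol below the complex of the two partners; C4-C8 measures 1.54 Å (bond order 0.99), N9-C1 measures 1.63 Å (0.84). From the point at 99% of that stretch the energy has 12.1 kcal/mol yet to fall to the minimum at the product end of the path. The calculation gives a reaction energy that comes to -29.1 kcal/mol in electronic energy between the minima at the two ends of the path at B3LYP-D3(BJ)/def2-SVP in the gas phase.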